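`O=C1CC[N+:4](=[CH2:3])[N-:7]1.CC(=O)OC[C:1]#[C:8]C`

Notes on one ring-forming step, starting from what is drawn. The left-hand reactant is a five-membered ring holding two adjacent nitrogens, a carbonyl group and two methylene groups. N7 carries the formal negative charge and is bonded to the carbonyl carbon of that ring. N4 carries the formal positive charge, is bonded to N7 and to a ring methylene, and holds C3, a methylene end, by a double bond. The right-hand reactant is an alkyne, with C1 and C8 as the two carbons of the triple bond. C1 bears a methylene group that leads through oxygen to an acetate ester, and C8 bears a methyl group.

The whole step as drawn: `O=C1CC[N+:4](=[CH2:3])[N-:7]1.CC(=O)OC[C:1]#[C:8]C>>CC(=O)OC[C:1]1=[C:8](C)[N:7]2C(=O)CC[N:4]2[CH2:3]1`. As drawn, from left to right, this step is a 1,3-dipolar cycloaddition of an azomethine imine to an alkyne.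

Reading the two sides against each other, C3 ends up bonded to C1, and N7 ends up bonded to C8. So C3-C1 forms and N7-C8 forms, and these are the two new bonds. C3-N4 drops to a single bond. C1-C8 is drawn as a double bond on the product side, still carrying the ester-bearing methylene and the methyl group. The product has two five-membered rings that share a nitrogen-nitrogen bond, and both formal charges are gone from the drawing.

For these notes, energies are given in electronic energy at B3LYP-D3(BJ)/def2-SVP in the gas phase and a barrier is counted from the complex of the two partners, unless something else is named. Also, bond orders are Wiberg bond orders in the IAO basis.

How high is the climb from the complex? The climb comes out as a barrier of 15.9 kcal/mol above the complex of the two partners, in electronic energy at B3LYP-D3(BJ)/def2-SVP in the gas phase. Right beside it stands a barrier of 18.7 kcal/mol above the complex of the two partners, in electronic energy at ωB97M-V/def2-TZVP//B3LYP-D3(BJ)/def2-SVP in the gas phase.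

Where on the path does the transition state lie? The transition state is reached at 34% of the stretch of the path in which the bonds change. And how far have the two forming bonds come there? The two forming bonds have made 28% of their change in bond order at the transition state, on average: by that measure (under 40% early, over 60% late) it is early; where it lies on the way, in per cent of the stretch, is another measure.

Now look at the pairs C3 with C1 and N7 with C8: 49% into the stretch of the path in which the bonds change, the electronic energy at B3LYP-D3(BJ)/def2-SVP in the gas phase stands at 11.4 kcal/mol above the complex of the two partners; C3-C1 is 1.86 Å long (bond order 0.65), N7-C8 is 2.24 Å long (0.38).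

Do C3-C1 and N7-C8 change together or one after the other? Along the path C3-C1 changes before N7-C8. C3-C1 reaches half of its change at 41% of the stretch of the path in which the bonds change, and N7-C8 reaches half of its change at 63% of that stretch. The path has a single stage.

Back to C3-C1 and N7-C8 for one more look: 97% into the stretch of the path in which the bonds change, the electronic energy at B3LYP-D3(BJ)/def2-SVP in the gas phase stands at 30.8 kcal/mol below the complex of the two partners; C3-C1 is 1.53 Å long (bond order 0.98), N7-C8 is 1.54 Å long (0.97).

From the point at 97% of that stretch the energy has 19.1 kcal/mol yet to fall to the minimum at the product end of the path. The calculation gives a reaction energy that comes to -49.9 kcal/mol between the minima at the two ends of the path, in electronic energy at B3LYP-D3(BJ)/def2-SVP in the gas phase.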